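The forecaster looked first at the drawn step and asked how its two molecules would join. The step is drawn as `N#CC[N:8]=[N+:1]=[N-:3].c1coc([C:7]#[CH:9])n1>>N#CC[n:8]1[n:1][n:3][c:7](-c2ncco2)[cH:9]1`.

As drawn, from left to right, this step is a 1,3-dipolar cycloaddition of an azide to an alkyne.

Which atoms belong to which molecule? Partner A is `N#CC[N:8]=[N+:1]=[N-:3]`, which bears N1, N3 and N8, and partner B is `[CH:9]#[C:7]c1ncco1`, which bears C7 and C9.

What can be read off the drawing alone? N8 is the azide nitrogen that carries the chain with the cyano group, and N3 is the terminal nitrogen of the azide. N1 stands between them. C9 is the alkyne carbon that carries hydrogen, and C7 is the alkyne carbon joined to the oxazole ring. Two bonds must form, N8-C9 and N3-C7. The drawn product holds a five-membered ring made of N8, N1, N3, C7 and C9, with the oxazole ring on C7 and the chain with the cyano group on N8.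

How high should the barrier be? The forecaster reasoned from the substituents. The cyano group should pull electron density out of the azide. The oxazole ring on C7 should extend the conjugation of the alkyne. Both effects should take something off the barrier. The forecaster also reasoned that an azide and an alkyne would react slowly with no metal present, so any such saving should stay limited.

How should the two forming bonds compare at the transition state? The forecaster reasoned that the bond to the exposed terminal carbon would be further along. The forecaster expected N8-C9 to be the shorter of the two. N3-C7 should trail at the carbon that bears the ring.

Where on the path should the transition state lie? The forecaster pictured the bending of the azide and of the alkyne as developed about midway. It concluded that the transition state would be central.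

How high is the climb in the calculation? Unless something else is named, an energy here is an enthalpy at ωB97M-V/def2-TZVP on geometries from B3LYP-D3(BJ)/def2-SVP in the gas phase and a barrier is counted from the complex of the two partners. The computed profile has a 24.9 kcal/mol barrier above the complex of the two partners, in enthalpy at ωB97M-V/def2-TZVP//B3LYP-D3(BJ)/def2-SVP in the gas phase. The blind forecast of 25.0 kcal/mol for the barrier in enthalpy above the complex of the two partners at ωB97M-V/def2-TZVP//B3LYP-D3(BJ)/def2-SVP in the gas phase came out 0.1 kcal/mol too high, which counts as a hit.

And the other end of the path? The step closes with a reaction energy that comes to -68.0 kcal/mol between the minima at the two ends of the path, in enthalpy at ωB97M-V/def2-TZVP//B3LYP-D3(BJ)/def2-SVP in the gas phase.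

What does the saddle point itself look like? The optimised structure has a single imaginary frequency of 378i cm-1. N8-C9 makes up 40% of the stretching of the two forming bonds in the imaginary mode, and N3-C7 makes up 60% of the stretching of the two forming bonds in the imaginary mode.

How long are the forming bonds there? The finished ring gives the scale, with N8-C9 measuring 1.36 Å at the product end of the path and N3-C7 measuring 1.37 Å. At the saddle point the calculation has N8-C9 measuring 2.15 Å at the transition state. The forecast of 2.15 Å for N8-C9 came out exactly right, which counts as a hit.

Now the bond at the carbon that bears the oxazole ring. The same structure has N3-C7 measuring 2.27 Å. The forecast of 2.25 Å for N3-C7 came out 0.02 Å too short, which counts as a hit. N3-C7 at the transition state, 2.27 Å, is longer than N8-C9, 2.15 Å.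

What do the bonds themselves look like at that point? The bond orders are of Wiberg's kind, in the IAO basis and the charges are IAO charges, at B3LYP-D3(BJ)/def2-SVP. The two new contacts show a bond order of 0.29 for N8-C9 at the transition state and a bond order of 0.26 for N3-C7. The bonds of the two partners that lie in the growing ring show a bond order of 1.42 for N8-N1, a bond order of 2.19 for N1-N3 and a bond order of 2.47 for C9-C7.

Where does the charge sit? Atom by atom, the azide nitrogen that meets C9 carries -0.29 e on N8 at the reactant end of the path and -0.20 e on N8 at the transition state. The terminal azide nitrogen carries -0.17 e on N3 at the reactant end of the path and -0.11 e on N3 at the transition state. On the alkyne side the calculation has -0.15 e on C9 at the reactant end of the path and -0.15 e on C9 at the transition state. Its neighbour carries -0.04 e on C7 at the reactant end of the path and -0.07 e on C7 at the transition state. Between the molecules, partner A has given up 0.03 e of charge at the transition state, and partner B has taken up 0.03 e of charge at the transition state.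

How far has the step come at the saddle point? Along the path the bonds change in one stage. N8-C9 stands at 23% of its change in bond order at the transition state, and N3-C7 stands at 20% of its change in bond order. On average the two forming bonds stand at 21% of their change in bond order. N8-C9 and N3-C7 are about equally far along at the transition state. The blind forecast that the transition state would be central does not hold: the transition state is early.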